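How high is the barrier of this step, when one saddle point seems to come with several numbers?

Start from the drawing: `CC[C:7]#[N+:9][CH2-:1].C[C:6]#[C:4]c1cccc(F)c1>>CC[C:7]1=[N:9][CH2:1][C:6](C)=[C:4]1c1cccc(F)c1`. On the left, C7 carries an ethyl group and is joined by a triple bond to N9, and N9 is joined to the methylene carbon C1. N9 bears a formal positive charge and C1 a formal negative one. In the alkyne, C6 carries a methyl group and C4 carries the fluorophenyl ring. Two bonds form, C7-C4 and C1-C6. The product holds a five-membered ring.

As drawn, from left to right, this step is a 1,3-dipolar cycloaddition of a nitrile ylide to an alkyne.

From these structures, the forecaster reasoned that the bent ylide should already lie close to the shape of the transition state. It reasoned that the highest occupied orbital of the ylide would lie high, so that the gap to the empty orbital of the alkyne would be small. The aryl group on C4 was thought to lower that empty orbital and to direct C1 toward C6. The forecaster argued that an alkyne would distort less readily than an alkene, and that this would put the barrier above those of additions to alkenes. The forecaster judged that two weak pi bonds, one of them in a charge-separated ylide, would give way to two strong sigma bonds and a conjugated imine-alkene unit. It expected a downhill step on those grounds.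

To quote a number at all, we fix a convention: unless something else is named, an energy here is an electronic energy at ωB97M-V/def2-TZVP on geometries from B3LYP-D3(BJ)/def2-SVP in the gas phase and a barrier is counted from the separated molecules. On that footing, the step has a barrier that comes to 8.6 kcal/mol above the separated molecules, in electronic energy at ωB97M-V/def2-TZVP//B3LYP-D3(BJ)/def2-SVP in the gas phase.

The blind forecast of 10.0 kcal/mol for the barrier in electronic energy above the separated molecules at ωB97M-V/def2-TZVP//B3LYP-D3(BJ)/def2-SVP in the gas phase was 1.4 kcal/mol too high, which counts as a hit.

Now hold the structures still and change only the method that prices them. With the saddle point and the minima on both sides kept as optimised at B3LYP-D3(BJ)/def2-SVP, the barrier in electronic energy above the separated molecules in the gas phase comes to 5.8 kcal/mol at B3LYP-D3(BJ)/def2-SVP, 12.5 kcal/mol at B3LYP/6-31G(d), 4.5 kcal/mol at B3LYP-D3(BJ)/6-31G(d), 6.1 kcal/mol at PBE0-D3(BJ)/def2-TZVP and 8.6 kcal/mol at ωB97M-V/def2-TZVP.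

Each of these values can be set against the level that supplied the geometries. To begin with, in electronic energy in the gas phase, the change from B3LYP-D3(BJ)/def2-SVP to B3LYP/6-31G(d)//B3LYP-D3(BJ)/def2-SVP raises the barrier, counted from the separated molecules, by 6.7 kcal/mol. Then, in electronic energy in the gas phase, the change from B3LYP-D3(BJ)/def2-SVP to B3LYP-D3(BJ)/6-31G(d)//B3LYP-D3(BJ)/def2-SVP lowers the barrier, counted from the separated molecules, by 1.3 kcal/mol. In the third comparison, in electronic energy in the gas phase, the change from B3LYP-D3(BJ)/def2-SVP to PBE0-D3(BJ)/def2-TZVP//B3LYP-D3(BJ)/def2-SVP moves the barrier, counted from the separated molecules, by 0.3 kcal/mol: the two values count as about the same.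

That leaves the question of where the step leads. The step has a reaction energy of -89.7 kcal/mol between the minima at the two ends of the path, in electronic energy at ωB97M-V/def2-TZVP//B3LYP-D3(BJ)/def2-SVP in the gas phase. It also has a reaction energy of -83.5 kcal/mol between the minima at the two ends of the path, in electronic energy at B3LYP-D3(BJ)/def2-SVP in the gas phase. A further count gives a reaction energy of -94.9 kcal/mol between the separate, relaxed molecules of the two sides, in electronic energy at ωB97M-V/def2-TZVP//B3LYP-D3(BJ)/def2-SVP in the gas phase.

The blind forecast of -68.0 kcal/mol for the reaction energy in electronic energy between the separate, relaxed molecules of the two sides at ωB97M-V/def2-TZVP//B3LYP-D3(BJ)/def2-SVP in the gas phase was 26.9 kcal/mol too high.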